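`C[C:1]#[N+:6][CH2-:7].C[C:8](C(=O)C(F)(F)F)=[CH2:2]>>C[C:1]1=[N:6][CH2:7][CH2:2][C@:8]1(C)C(=O)C(F)(F)F`

`C[C:1]#[N+:6][CH2-:7].C[C:8](CC#N)=[CH2:2]>>C[C:1]1=[N:6][CH2:7][CH2:2][C@@:8]1(C)CC#N`

The pair shown is made of two reactions of a single class: each time, from left to right as drawn, a 1,3-dipolar cycloaddition of a nitrile ylide to an alkene.

The single change between the two structures is the group on C8: the trifluoroacetyl member carries a trifluoroacetyl group there, the cyanomethyl member a cyanomethyl group. The left-hand side of each reaction holds two molecules. One is the same nitrile ylide in both members: C1 is triply bonded to N6, which carries a formal positive charge and is bonded to C7, a methylene end with a formal negative charge. The other is an alkene with the double bond C8-C2, in which C2 is a terminal methylene and C8 bears the changed group. The right-hand side holds one molecule, a five-membered ring of C1, N6, C7, C2 and C8 with no formal charges. Two bonds form, C1-C8 and C7-C2. C8-C2 drops to a single bond, and the carbon-nitrogen triple bond stands as a double bond in the ring; no pair of atoms loses its bond. The changed group sits directly on C8, an atom whose bonds change, on both sides of each reaction. In the trifluoroacetyl member the carbonyl carbon is bonded to C8, with the trifluoromethyl group one atom further off; in the cyanomethyl member a methylene carbon is bonded to C8, with the cyano group one atom further off.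

Gas phase and electronic energy are common to the four reaction energies; a reaction energy is, for both members, the difference between the separate, relaxed molecules of the two sides, left-hand side subtracted from right-hand side; reactants and products keep the structures optimised at B3LYP-D3(BJ)/def2-SVP, at whichever level their energy is computed; reaction energies are ranked with their signs, the more negative being the lower, and not ranked at 1.0 kcal/mol or less apart.

At B3LYP-D3(BJ)/def2-SVP the reaction energy of the trifluoroacetyl member is -68.4 kcal/mol and that of the cyanomethyl member -70.4 kcal/mol, so that the cyanomethyl member lies 2.0 kcal/mol lower.

The trifluoroacetyl member has a reaction energy of -75.0 kcal/mol at ωB97M-V/def2-TZVP, the cyanomethyl member one of -77.3 kcal/mol; the two differ by 2.3 kcal/mol, with the cyanomethyl member the lower.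

On paper, the cyanomethyl member's reaction forwards and the trifluoroacetyl member's backwards add up to an exchange, whose energy is the cyanomethyl member's reaction energy less the trifluoroacetyl member's.

From B3LYP-D3(BJ)/def2-SVP to ωB97M-V/def2-TZVP, -6.6 kcal/mol is the shift of the trifluoroacetyl member's reaction energy and -6.9 kcal/mol that of the cyanomethyl member's; the difference between the two changes by 0.3 kcal/mol, from -2.0 kcal/mol to -2.3 kcal/mol.

For this class the count runs over 328 pairs, which draw on 315 reactions: by size, reaction energies shift by 6.4 kcal/mol in the median and differences change by 0.5 kcal/mol; eight in ten differences change by no more than 1.1 kcal/mol; for the 225 pairs that can be ranked at B3LYP-D3(BJ)/def2-SVP, the ranking at ωB97M-V/def2-TZVP is the same in 201, reversed in none and too close to call in 24; this pair was itself counted for the class.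

If a further pair from the class is to be judged, no correction is applied: the difference at B3LYP-D3(BJ)/def2-SVP is taken over at ωB97M-V/def2-TZVP, and eight times out of ten that misses by 1.1 kcal/mol or less; of the 225 ranked pairs the ranking survives in 201; a difference changes by 0.5 kcal/mol in the median, a reaction energy on its own shifts by 6.4 kcal/mol: at least twice as much; the accuracy of either level is not what these counts test.

For this pair the rule is off by 0.3 kcal/mol, a miss within the 1.1 kcal/mol that covers eight pairs in ten; the ranking is the same both times: the cyanomethyl member lies lower at B3LYP-D3(BJ)/def2-SVP and at ωB97M-V/def2-TZVP.

How often such an estimate holds was counted on some computed cases of the class; for further cases it may hold less often.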